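The forecaster could see the drawn structures, the list of bonds that change, and the setting of the calculation; it could see no length, no bond order and no energy. The reactant is `[H]/N=[C:7](\N)[N:8](C)[CH2:5][N:1](C)C`. In it the methylene carbon C5 sits between two nitrogens: N1, which carries two methyl groups, and N8, which carries one methyl group and is bonded to the carbon C7. C7 bears in addition an amino group and an imino group. The products are `C[N:8]=[CH2:5]` and `[H]/N=[C:7](\N)[N:1](C)C`. Set side by side, the drawings say what must change. N1-C7 forms. N8-C7 breaks, and C5-N1 breaks. C5-N8 rises to a double bond. The reacting atoms N1, C5, N8 and C7 form a ring of four atoms at the transition state.

From these drawings the forecaster reasoned toward a barrier. It reasoned that a four-membered ring of reacting atoms should be costly to reach. The forecaster argued that C7 would be a poor electrophile, since three nitrogen donors feed into it. Attack by N1 was expected to force C7 out of its flat arrangement and to cost it its conjugation. Against this the forecaster pictured a push and pull: the lone pair on N1 would add to C7, and the lone pair freed on N8 would push N1 off C5. That help should, in the forecaster's view, bring the barrier below the value of a pure exchange of single bonds.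

On the geometry, the forecaster thought that N1 must be bound to C7 before it could leave C5. It therefore expected N1-C7 to be largely formed at the transition state and close to its final length. N8-C7 was expected to be noticeably stretched but to keep the look of a bond in a tetrahedral centre. The forecaster assumed that the cleavage of C5-N1 would be the main motion at that point. With N1-C7 so far made, the forecaster judged that the transition state would be late.

Bond orders (Wiberg, IAO basis) and IAO charges are ours, at B3LYP-D3(BJ)/def2-SVP on the geometries of the RGD1 data set. The saddle point and the energies are that set's own: electronic energies at B3LYP-D3/TZVP in the gas phase, each side as the set optimised it, each molecule on its own. The set assigned the saddle point to this reaction with a trained classifier, and it reports no path followed from it at a DFT level.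

The geometry of the four-atom ring comes before the energies. For the new bond the optimised saddle point has N1-C7 at 1.58 Å at the transition state. The forecast of 1.60 Å for N1-C7 is 0.02 Å longer than the calculated value and counts as a hit. The bond from C7 to the departing nitrogen appears as N8-C7 at 2.08 Å. Concerning this distance, the forecast of 1.68 Å for N8-C7 is 0.40 Å shorter than the calculated value. The third bond of the ring is found as C5-N1 at 1.59 Å, and N8-C7 at the transition state, 2.08 Å, is longer than C5-N1, 1.59 Å.

The bond orders describe the same picture in another measure. They show N1-C7 with a bond order of 0.77 at the transition state and N8-C7 with a bond order of 0.32. Beside them stand C5-N1 with a bond order of 0.78 and C5-N8 with a bond order of 1.18. Expressed as shares of the change between reactant and products, N1-C7 has made 70% of its change in bond order, and N8-C7 has made 72% of its change in bond order. For the bond at the methylene carbon, C5-N1 has made 21% of its change in bond order. N1-C7 is further along than C5-N1 at the transition state, and at the transition state, C5-N1 is less advanced than N8-C7. The forecaster's picture, in which C5-N1 would be cleaving while N8-C7 was only stretched, does not hold. On average the three forming and breaking bonds stand at 54% of their change in bond order at the transition state. As to where the saddle point stands between the two sides, the blind forecast that the transition state would be late does not hold: this is a central transition state.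

The energies remain. The two separate products give a reaction energy that comes to 18.1 kcal/mol. For the way back the calculation has a reverse barrier of 42.8 kcal/mol above the separate products. In the forward direction the saddle point stands at a barrier of 60.9 kcal/mol above the reactant. On this height, the blind forecast of 54.0 kcal/mol for the barrier lies 6.9 kcal/mol under the calculated value.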